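`Cl[C:1]([CH:9]=[CH2:3])=[CH2:8].O=C[CH:5]=[CH2:6]`

Notes to self on the chlorodiene plus enal cycloaddition, endo, s-cis. Start from what the forecaster thought on first seeing the structures. The forecaster pictured one ring closure, in which both new sigma bonds would be made in a single event. The forecaster reasoned that the carbonyl group pulls electron density out of the alkene next to it, so that C6 should be the more electrophilic of the two alkene carbons. The forecaster argued that the chlorine on C1 could feed a little lone-pair density toward C8, so that the natural pairing would join C8 to C6. The forecaster assumed that the pairing asked about here would therefore differentiate the two new bonds less sharply. It reasoned that C6 should still react the more readily, so that C3-C6 would be the shorter contact and C8-C5 the longer one by a small margin. On the barrier, the forecaster judged that a conjugated enal should react more easily than a plain alkene, while the regiochemistry was expected to cost something back. The forecaster concluded that trading two pi bonds for two sigma bonds should release much energy, and that the transition state would therefore come early.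

Now the bookkeeping from the drawings. The whole change is `Cl[C:1]([CH:9]=[CH2:3])=[CH2:8].O=C[CH:5]=[CH2:6]>>O=C[C@H:5]1[CH2:8][C:1](Cl)=[CH:9][CH2:3][CH2:6]1`. For names, partner A is `[CH2:3]=[CH:9][C:1](=[CH2:8])Cl`, which bears C1, C3, C8 and C9, and partner B is `[CH2:6]=[CH:5]C=O`, which bears C5 and C6. C3-C6 forms and C8-C5 forms. C9-C1 rises to a double bond. C3-C9 drops to a single bond, C1-C8 drops to a single bond, and C6-C5 drops to a single bond. The reacting atoms make a ring of six atoms at the saddle point, and the product is `O=C[C@@H]1CCC=C(Cl)C1`.

Geometry comes next. The optimised saddle point has a single imaginary frequency of 426i cm-1, and the path has a single stage. Start with the bond to the enal's methylene end: the structure shows C3-C6 at 2.08 Å at the transition state. The forecast of 2.20 Å for C3-C6 is 0.12 Å longer than the calculated value and counts as a hit. The other contact, to the carbon that carries the aldehyde group, appears as C8-C5 at 2.52 Å. For this second distance, the forecast of 2.31 Å for C8-C5 is 0.21 Å shorter than the calculated value. The two contacts thus differ by more than the small margin that the forecaster expected. Both end up alike in the ring, with C3-C6 at 1.55 Å at the product end of the path and C8-C5 at 1.55 Å.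

How far has the bonding come at that point? A convention to fix beforehand: charges are IAO charges and bond orders are Wiberg bond orders in the IAO basis, at B3LYP-D3(BJ)/def2-SVP. In those terms the bond order of C3-C6 at the transition state, 0.45, is larger than that of C8-C5, 0.23. Expressed as progress, C3-C6 has made 44% of its change in bond order at the transition state, and C8-C5 has made 23% of its change in bond order. The motion along the imaginary mode is split unevenly as well: C3-C6 makes up 71% of the stretching of the two forming bonds in the imaginary mode. Over both bonds, the two forming bonds have made 34% of their change in bond order on average at the transition state. Regarding the position of the saddle point on the path, the blind forecast that the transition state would be early holds: the transition state is early.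

A quick look at electron flow, for my own orientation. In the frontier orbitals, the gap from the HOMO of partner B to the LUMO of partner A at B3LYP-D3(BJ)/def2-SVP, 5.9 eV, is larger than the gap from the HOMO of partner A to the LUMO of partner B at B3LYP-D3(BJ)/def2-SVP, 4.7 eV. In terms of charge, partner A has given up 0.10 e of charge at the transition state.

Energies close the notes. Convention, stated once: what follows is electronic energy at ωB97M-V/def2-TZVP on geometries from B3LYP-D3(BJ)/def2-SVP in the gas phase wherever nothing else is named, with each barrier counted from the separated molecules. The overall change from partners to ring is a reaction energy in electronic energy between the separate, relaxed molecules of the two sides at ωB97M-V/def2-TZVP//B3LYP-D3(BJ)/def2-SVP in the gas phase that comes to -46.6 kcal/mol. A decomposition exists at the geometry level only: the 18.4 kcal/mol of electronic energy to distort partner A, the 9.9 kcal/mol of electronic energy to distort partner B and the electronic interaction energy of -17.8 kcal/mol between them add up to the barrier of 10.5 kcal/mol in electronic energy above the separated molecules at B3LYP-D3(BJ)/def2-SVP in the gas phase. The number I want to remember for the climb itself is a barrier in electronic energy above the separated molecules at ωB97M-V/def2-TZVP//B3LYP-D3(BJ)/def2-SVP in the gas phase that comes to 17.4 kcal/mol. The blind forecast of 18.5 kcal/mol for the barrier in electronic energy above the separated molecules at ωB97M-V/def2-TZVP//B3LYP-D3(BJ)/def2-SVP in the gas phase lies 1.1 kcal/mol over the calculated value and counts as a hit.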